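`Cc1ccc([N:1]([C:2](C)=[O:9])[SiH3:4])cc1`

Note to self, start from the drawing. N1 carries three groups: a para-tolyl ring, the silyl group through Si4, and C2. C2 holds a methyl group and the carbonyl oxygen O9. The reaction as drawn: `Cc1ccc([N:1]([C:2](C)=[O:9])[SiH3:4])cc1>>Cc1ccc(/[N:1]=[C:2](\C)[O:9][SiH3:4])cc1`. The step drawn here, read from left to right, is a 1,3-shift of a silyl group from nitrogen to oxygen. Si4-O9 forms and Si4-N1 breaks, while N1-C2 rises to a double bond and C2-O9 drops to a single bond.

From the structures one would expect silicon to be bound to N1 and O9 at once in the transition state. The forecaster pictured a pentacoordinate-like silicon there and reasoned that silicon tolerates such geometries well. It also reasoned that the amide should already be preorganized for oxygen to reach silicon. Both points were expected to ease the climb. On the energy of the step, two effects should compete. The forecaster argued that the silicon-oxygen bond is stronger than the silicon-nitrogen bond and that the aryl group conjugates better with the new carbon-nitrogen double bond. It expected the loss of amide delocalization to count against these. The forecaster concluded that the stronger bond and the conjugation should win and that the product should lie below the reactant.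

Convention for these notes first: energies are given in electronic energy at ωB97M-V/def2-TZVP//B3LYP-D3(BJ)/def2-SVP in the gas phase, unless something else is named, and a barrier is counted from the reactant at its lowest located minimum. The saddle point comes out with a 10.9 kcal/mol barrier in electronic energy above the reactant at its lowest located minimum at ωB97M-V/def2-TZVP//B3LYP-D3(BJ)/def2-SVP in the gas phase. The blind forecast of 22.0 kcal/mol for the barrier in electronic energy above the reactant at its lowest located minimum at ωB97M-V/def2-TZVP//B3LYP-D3(BJ)/def2-SVP in the gas phase lies 11.1 kcal/mol over the calculated value.

Next, go up the ladder of energy kinds. Zero-point energy is the vibrational energy a molecule retains even in its lowest vibrational state. Including it, the calculation has a 10.8 kcal/mol barrier in electronic energy with zero-point energy above the reactant at its lowest located minimum at ωB97M-V/def2-TZVP//B3LYP-D3(BJ)/def2-SVP in the gas phase. Enthalpy brings a 10.3 kcal/mol barrier in enthalpy above the reactant at its lowest located minimum at ωB97M-V/def2-TZVP//B3LYP-D3(BJ)/def2-SVP in the gas phase. Free energy in the harmonic treatment comes to an 11.6 kcal/mol barrier in free energy (harmonic, 1 atm) above the reactant at its lowest located minimum at ωB97M-V/def2-TZVP//B3LYP-D3(BJ)/def2-SVP in the gas phase. The other standard state then gives an 11.6 kcal/mol barrier in free energy (harmonic, 1 M) above the reactant at its lowest located minimum at ωB97M-V/def2-TZVP//B3LYP-D3(BJ)/def2-SVP in the gas phase. Treating the low modes after Grimme yields an 11.4 kcal/mol barrier in free energy (low modes after Grimme, 1 atm) above the reactant at its lowest located minimum at ωB97M-V/def2-TZVP//B3LYP-D3(BJ)/def2-SVP in the gas phase. Its counterpart in the other standard state is an 11.4 kcal/mol barrier in free energy (low modes after Grimme, 1 M) above the reactant at its lowest located minimum at ωB97M-V/def2-TZVP//B3LYP-D3(BJ)/def2-SVP in the gas phase.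

Then the starting point of the count. The path also has a minimum of its own at the reactant end. Counted from there, the climb is a 10.8 kcal/mol barrier in electronic energy above the minimum at the reactant end of the path at ωB97M-V/def2-TZVP//B3LYP-D3(BJ)/def2-SVP in the gas phase.

Last, where the step leads. The path carries a 2.0 kcal/mol reaction energy in electronic energy between the minima at the two ends of the path at ωB97M-V/def2-TZVP//B3LYP-D3(BJ)/def2-SVP in the gas phase. The separated sides show a 2.0 kcal/mol reaction energy in electronic energy between the separate, relaxed molecules of the two sides at ωB97M-V/def2-TZVP//B3LYP-D3(BJ)/def2-SVP in the gas phase. The step further has a 3.4 kcal/mol reaction energy in electronic energy between the minima at the two ends of the path at B3LYP-D3(BJ)/def2-SVP in the gas phase. The blind forecast of -3.0 kcal/mol for the reaction energy in electronic energy between the separate, relaxed molecules of the two sides at ωB97M-V/def2-TZVP//B3LYP-D3(BJ)/def2-SVP in the gas phase lies 5.0 kcal/mol under the calculated value.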